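Student: In the rearrangement drawn below, has the bond between the allylic methylene carbon and the cyanate oxygen come further by the transition state than the new bond between the cyanate nitrogen and the alkene carbon that bears the ethyl group?

Tutor: `CC/[CH:6]=[CH:7]/[CH2:4][O:5][C:2]#[N:8]>>CC[C@H:6]([CH:7]=[CH2:4])[N:8]=[C:2]=[O:5]` is the reaction as drawn. The reactant is an allylic cyanate with an ethyl group on the alkene, and the product is an allylic isocyanate with a terminal vinyl group. N8-C6 forms and O5-C4 breaks, and the reacting atoms form a ring of six atoms at the transition state.

Reactant end of the path, transition state, product end: in that order, the Wiberg orders (IAO basis, at B3LYP-D3(BJ)/def2-SVP) of the bonds that change: N8-C6 0.00, 0.16, 0.96; O5-C4 0.84, 0.33, 0.00; C2-O5 1.19, 1.51, 1.87; C4-C7 1.05, 1.43, 1.98; N8-C2 2.74, 2.40, 2.00; C7-C6 1.89, 1.52, 1.00.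

O5-C4 joins the methylene carbon to the oxygen of the cyanate group, and N8-C6 joins the nitrogen to the alkene carbon next to the ethyl group. In the calculation, among the bonds that form or break the one furthest along at the transition state is O5-C4, which breaks, at 60% of its change in bond order; the one least far along is N8-C6, which forms, at 16%.

In the mode that belongs to the single imaginary frequency of 267i cm-1 at the transition state, O5-C4 has the largest share of the stretching of the two forming and breaking bonds: 61%.

The IAO charges on the labelled atoms, at B3LYP-D3(BJ)/def2-SVP, in e, again at the reactant end of the path, the transition state and the product end: N8 -0.32, -0.43, -0.32; C2 0.30, 0.36, 0.50; O5 -0.30, -0.39, -0.36; C4 -0.04, -0.11, -0.28; C7 -0.18, -0.18, -0.13; C6 -0.08, 0.02, 0.02.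

N8 is the terminal nitrogen of the cyanate group, drawn with a triple bond to C2 in the reactant and bonded to both C2 and C6 in the isocyanate. The computed charges show that at the transition state N8 is more negative than at the reactant end of the path, by 0.11 e, and than at the product end, by 0.11 e.

C6 is the alkene carbon that carries the ethyl group and sits next to C7, and it is the stereocentre of the product. For this carbon, on the way to the transition state C6 has become more positive by 0.10 e: the largest such shift among the labelled atoms.

Reactant end of the path, transition state, product end: in that order, the sum of the Wiberg orders of the changing bonds that end at one atom: N8 (N8-C6 and N8-C2): 2.74, 2.56, 2.96, the transition state's the lowest of the three; C6 (N8-C6 and C7-C6): 1.89, 1.68, 1.96, the transition state's the lowest of the three.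

Where a labelled atom with two or more changing bonds is more negative at the transition state than at either end of the path, the sum of these bonds' orders is lowest at the transition state, by 0.10 or more against both ends, in 95 of every 100 such atoms in the steps computed for this set as this one was, neither lowest nor highest by that much in 5, and highest in 0; N8 belongs to the 95 with the lowest sum at the transition state.

For the passage of the cyanate group from the methylene carbon to the other end of the allyl unit, the calculation gives a barrier in electronic energy above the reactant at its lowest located minimum at ωB97M-V/def2-TZVP//B3LYP-D3(BJ)/def2-SVP in the gas phase that comes to 17.2 kcal/mol.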